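Let us start with what the forecaster could see: the drawn structures, the bonds that change, the level and the medium, and none of the calculated numbers. On the board that means `[SH-:3].C#C[CH2:2][N+:1](C)(C)C>>C#C[CH2:2][SH:3].C[N:1](C)C`. As drawn, from left to right, this step is a bimolecular nucleophilic substitution at an onium salt by an anion. Partner A is `[SH-:3]`, which bears S3, and partner B is `C#C[CH2:2][N+:1](C)(C)C`, which bears N1 and C2. As drawn, S3 carries the negative charge, and N1 carries the positive charge and three methyl groups. C2 is a methylene carbon between N1 and the alkyne. S3-C2 forms and C2-N1 breaks.

The forecaster pictured the anion attacking C2 from the back side, with the neutral amine departing. It reasoned that the alkyne next to C2 would stabilise the transition state through its pi system. The forecaster thought that the anion would stay reactive in the polar continuum, and that the neutral amine would be a respectable leaving group. It expected a barrier lower than that of a simple alkyl ammonium, counted from the complex. It argued that turning an ion pair into two neutral molecules should release energy, and that this should shift the transition state toward the reactants. The forecaster concluded that the transition state would be early. It expected C2-N1 to be clearly stretched at that point and S3-C2 to stay long. It reasoned that the larger radius of sulfur would make the two distances differ even at balanced bond orders.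

Now we turn to the calculation. The path runs in one stage, through a saddle point with a single imaginary frequency of 451i cm-1. Of the stretching of the two forming and breaking bonds in the imaginary mode, S3-C2 makes up 46%. The three reacting atoms make an angle S3-C2-N1 of 166° at the transition state.

For the bond that breaks, the optimised structures give a C2-N1 distance of 1.52 Å at the reactant end of the path and a C2-N1 distance of 2.14 Å at the transition state. The forecast of 2.02 Å for C2-N1 is 0.12 Å shorter than the calculated value and counts as a hit. For the bond that forms, the saddle point has an S3-C2 distance of 2.53 Å. The forecast of 2.55 Å for S3-C2 is 0.02 Å longer than the calculated value and counts as a hit. At the far end of the path we write down an S3-C2 distance of 1.85 Å at the product end of the path.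

How far along is the saddle point in terms of bonding? Here bond orders are Wiberg bond orders in the IAO basis and charges are IAO charges, at B3LYP-D3(BJ)/ma-def2-SVP (with p functions on hydrogen). The saddle point carries a bond order of 0.42 for S3-C2 at the transition state and a bond order of 0.36 for C2-N1. S3-C2 has made 41% of its change in bond order, and C2-N1 has made 63% of its change in bond order. On average the two forming and breaking bonds stand at 52% of their change in bond order. The blind forecast that the transition state would be early does not hold: this is a central transition state.

What about the electrons? Sulfur shows -0.99 e on S3 at the reactant end of the path and -0.66 e on S3 at the transition state. Partner A has given up 0.42 e of charge at the transition state. Among the frontier orbitals, the gap from the HOMO of partner B to the LUMO of partner A at B3LYP-D3(BJ)/ma-def2-SVP (with p functions on hydrogen), 8.9 eV, is larger than the gap from the HOMO of partner A to the LUMO of partner B at B3LYP-D3(BJ)/ma-def2-SVP (with p functions on hydrogen), 4.9 eV.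

That leaves the energies, and for these energies are given in electronic energy at ωB97M-V/def2-TZVP//B3LYP-D3(BJ)/ma-def2-SVP (with p functions on hydrogen) in a conductor-like polarizable continuum model of acetonitrile and a barrier is counted from the complex of the two partners, unless something else is named; the geometries were optimised in that medium too. The step as a whole has a -2.8 kcal/mol reaction energy between the minima at the two ends of the path, in electronic energy at ωB97M-V/def2-TZVP//B3LYP-D3(BJ)/ma-def2-SVP (with p functions on hydrogen) in a conductor-like polarizable continuum model of acetonitrile. What does reaching the saddle point cost each partner? The electronic distortion energy of partner A at B3LYP-D3(BJ)/ma-def2-SVP (with p functions on hydrogen) in a conductor-like polarizable continuum model of acetonitrile, 0.0 kcal/mol, is smaller than that of partner B, 33.1 kcal/mol. Against that stands an electronic interaction energy of -13.3 kcal/mol between the two distorted partners at the transition state at B3LYP-D3(BJ)/ma-def2-SVP (with p functions on hydrogen) in a conductor-like polarizable continuum model of acetonitrile.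

Now we come to the height of the saddle point above the complex. With the saddle point and the minima on both sides kept as optimised at B3LYP-D3(BJ)/ma-def2-SVP (with p functions on hydrogen), the barrier in electronic energy above the complex of the two partners in a conductor-like polarizable continuum model of acetonitrile comes to 24.7 kcal/mol at B3LYP-D3(BJ)/ma-def2-SVP (with p functions on hydrogen), 22.6 kcal/mol at B3LYP-D3(BJ)/def2-TZVP, 31.4 kcal/mol at M06-2X/def2-TZVP, 31.5 kcal/mol at ωB97X-D/def2-TZVP and 31.4 kcal/mol at ωB97M-V/def2-TZVP. The blind forecast of 19.0 kcal/mol for the barrier in electronic energy above the complex of the two partners at ωB97M-V/def2-TZVP//B3LYP-D3(BJ)/ma-def2-SVP (with p functions on hydrogen) in a conductor-like polarizable continuum model of acetonitrile lies 12.4 kcal/mol under the calculated value.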